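The forecaster thought at once of a ring on seeing the two structures. The reaction as drawn is `COCc1ccc([C:1]#[N+:5][S-:6])cc1.[CH:7]#[CH:4]>>COCc1ccc(-[c:1]2[n:5][s:6][cH:4][cH:7]2)cc1`. As drawn, from left to right, this step is a 1,3-dipolar cycloaddition of a nitrile sulfide to an alkyne. Partner A is `COCc1ccc([C:1]#[N+:5][S-:6])cc1`, which bears C1, N5 and S6, and partner B is `[CH:7]#[CH:4]`, which bears C4 and C7.

Start with what the drawing shows. C1 carries a benzene ring with a methoxymethyl group at the para position, and N5 stands between C1 and S6. Partner B is a bare triple bond between C4 and C7, with one hydrogen on each carbon. The product holds a five-membered ring. Two bonds form, C1-C7 and S6-C4.

Where along the path should the saddle point lie? The forecaster reasoned that building this ring from two high-energy pi systems should be strongly exothermic. The forecaster concluded that the transition state should come early, with both forming bonds still long.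

How high should the barrier be? The forecaster judged the para group electronically neutral, so that the dipole should behave like a simple aryl nitrile sulfide. The forecaster thought such a dipole fragile, with a weak nitrogen-sulfur linkage. It reasoned that this dipole should react readily with acetylene, and it guessed a figure for the barrier from there.

What should the two forming bonds look like at the saddle point? The forecaster thought the sulfur end large and soft. It reasoned that S6-C4 should therefore stay noticeably longer than C1-C7. The forecaster pictured C1 with the larger frontier-orbital coefficient, and it guessed a length for each of the two bonds.

Now the calculation, beginning with the frontier orbitals of the two molecules. Partner A has the HOMO of partner A at -5.7 eV at B3LYP-D3(BJ)/def2-SVP and the LUMO of partner A at -1.9 eV at B3LYP-D3(BJ)/def2-SVP. Partner B has the HOMO of partner B at -8.0 eV at B3LYP-D3(BJ)/def2-SVP and the LUMO of partner B at 1.0 eV at B3LYP-D3(BJ)/def2-SVP. The gap from the HOMO of partner A to the LUMO of partner B at B3LYP-D3(BJ)/def2-SVP, 6.7 eV, is larger than the gap from the HOMO of partner B to the LUMO of partner A at B3LYP-D3(BJ)/def2-SVP, 6.0 eV.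

Energies come next, and throughout the level is ωB97M-V/def2-TZVP//B3LYP-D3(BJ)/def2-SVP in the gas phase and the energies are given in electronic energy, unless something else is named; a barrier is counted from the separated molecules. The calculation sets the whole step at a reaction energy of -88.0 kcal/mol in electronic energy between the separate, relaxed molecules of the two sides at ωB97M-V/def2-TZVP//B3LYP-D3(BJ)/def2-SVP in the gas phase.

What does the change of shape cost on the way to the saddle point? Partner A takes 13.0 kcal/mol of electronic energy to distort partner A into its transition-state shape at B3LYP-D3(BJ)/def2-SVP in the gas phase. Partner B takes 5.5 kcal/mol of electronic energy to distort partner B into its transition-state shape at B3LYP-D3(BJ)/def2-SVP in the gas phase. Against these stands an electronic interaction energy of -11.9 kcal/mol between the two distorted partners at the transition state at B3LYP-D3(BJ)/def2-SVP in the gas phase. The 13.0 kcal/mol of electronic energy to distort partner A, the 5.5 kcal/mol of electronic energy to distort partner B and the electronic interaction energy of -11.9 kcal/mol between them add up to the barrier of 6.6 kcal/mol in electronic energy above the separated molecules at B3LYP-D3(BJ)/def2-SVP in the gas phase. The final figure for the climb is a barrier of 10.4 kcal/mol in electronic energy above the separated molecules at ωB97M-V/def2-TZVP//B3LYP-D3(BJ)/def2-SVP in the gas phase. The blind forecast of 12.0 kcal/mol for the barrier in electronic energy above the separated molecules at ωB97M-V/def2-TZVP//B3LYP-D3(BJ)/def2-SVP in the gas phase came out 1.6 kcal/mol too high, which counts as a hit.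

The geometry is the next question. The saddle point is a true one, with a single imaginary frequency of 387i cm-1. C1-C7 makes up 77% of the stretching of the two forming bonds in the imaginary mode, and S6-C4 makes up 23% of the stretching of the two forming bonds in the imaginary mode. The optimised structure has C1-C7 measuring 2.27 Å at the transition state. The forecast of 2.25 Å for C1-C7 came out 0.02 Å too short, which counts as a hit. The second forming bond appears in the same structure as S6-C4 measuring 2.76 Å. The forecast of 2.50 Å for S6-C4 came out 0.26 Å too short. The finished ring closes with C1-C7 measuring 1.44 Å at the product end of the path and S6-C4 measuring 1.72 Å.

Charges and bond orders come last, and here charges are IAO charges and bond orders are Wiberg bond orders in the IAO basis, at B3LYP-D3(BJ)/def2-SVP. At the sulfur end the calculation has S6 with a charge of -0.10 e at the reactant end of the path, next to S6 with a charge of 0.03 e at the transition state. At the carbon end of the same molecule stand C1 with a charge of 0.13 e at the reactant end of the path and C1 with a charge of 0.11 e at the transition state. Between the molecules, partner A has given up 0.04 e of charge at the transition state, and partner B has taken up 0.04 e of charge at the transition state.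

At the saddle point the two triple bonds show a C1-N5 bond order of 2.15 at the transition state and a C7-C4 bond order of 2.69. The forming bonds show a C1-C7 bond order of 0.24 and an S6-C4 bond order of 0.23. C1-C7 has covered 20% of the way to its product bond order, and S6-C4 has covered 18% of the way to its product bond order. At the transition state, C1-C7 and S6-C4 are about equally far along, and the calculation assigns a synchronicity of 0.95 at the transition state. Along the path the bonds change in one stage. The two forming bonds have made 19% of their change in bond order on average at the transition state. On the position of the saddle point along the path, the blind forecast that the transition state would be early holds: this is an early transition state.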